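`N#C[CH2:3]O[CH2:9]C#N`

The bonds that change in this case lie in a ring of five atoms: C3, its hydrogen H3, the hydrogen H9, its carbon C9, and the ether oxygen that joins C9 back to C3. The reactant is `N#CCOCC#N`, written with labels as `N#C[CH2:3]O[CH2:9]C#N`. It is an ether whose oxygen carries two methylene groups, each of them bonded to a cyano group. The two arms of the molecule are drawn alike. The products are dihydrogen, `[H][H]`, and a charged fragment, `N#C[CH:9]=[O+][CH:3]=C=[N-]`, in which the oxygen bears a formal positive charge and one nitrogen a formal negative charge.

Three bonds are involved. C3-H3 breaks, C9-H9 breaks, and H9-H3 forms. Each carbon gives up one hydrogen, and the two hydrogens leave as one molecule.

The drawn structures leave several matters open. Do the three bonds change as one event or in sequence? Where on the path does the transition state lie? How high is the barrier, and what is the energy where the hydrogens have left the carbons?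

Two conventions are needed for what comes next. In this discussion, by bond order is meant the Wiberg bond order in the IAO basis, by charge the IAO charge. As for energies, unless something else is named, an energy here is an electronic energy at B3LYP-D3(BJ)/def2-SVP in the gas phase, and a barrier is counted from the minimum at the reactant end of the path.

The place to begin is close to the reactant end, where the matter of interest is the distance between the two hydrogens and the state of the two carbon-hydrogen bonds. The calculation gives that at 8% of the stretch of the path in which the bonds change the electronic energy at B3LYP-D3(BJ)/def2-SVP in the gas phase is 33.3 kcal/mol above the minimum at the reactant end of the path, with H9-H3 at 1.45 Å (bond order 0.07), C3-H3 at 1.27 Å (0.82), C9-H9 at 1.27 Å (0.82).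

The next thing to settle is the sequence of the three changes. According to the calculation, along the path C3-H3 and H9-H3 change together, and along the path C9-H9 and C3-H3 change together. On the overall form of the profile, the path runs in one stage.

The location of the saddle point is the second question. The calculation finds that the transition state lies at 55% of the stretch of the path in which the bonds change. The atoms to look at there are again the three pairs of the ring, and H9-H3, C3-H3 and C9-H9 are about equally far along at the transition state.

The height of the barrier can now be given. For the path itself the calculation yields a barrier of 72.5 kcal/mol in electronic energy above the minimum at the reactant end of the path at B3LYP-D3(BJ)/def2-SVP in the gas phase. A single-point treatment on the same geometries yields a barrier of 84.3 kcal/mol in electronic energy above the minimum at the reactant end of the path at ωB97M-V/def2-TZVP//B3LYP-D3(BJ)/def2-SVP in the gas phase. These two values are what the calculations provide; nothing is shown about rates.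

What remains is the product end of the path. The quantities of interest there are the separation of each hydrogen from its former carbon, the length of the bond between the two hydrogens, and the energy. The calculation gives that at 98% of the stretch of the path in which the bonds change the electronic energy at B3LYP-D3(BJ)/def2-SVP in the gas phase is 66.8 kcal/mol above the minimum at the reactant end of the path, with H9-H3 at 0.77 Å (bond order 0.93), C3-H3 at 2.23 Å (0.05), C9-H9 at 2.23 Å (0.05).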